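Which bonds are made and broken in `c1coc(N2[CH2:4][CH:7]=[CH:9][CH2:1]2)c1>>c1coc(-n2[cH:4][cH:7][cH:9][cH:1]2)c1.[H][H]`, and how high is the barrier of this step?

As drawn, from left to right, this step is a loss of dihydrogen from a five-membered ring (a 1,4-elimination across the ring).

The one bond to be made is H4-H1, and the two bonds to be broken are H4-C4 and C1-H1. The reactant `C1=CCN(c2ccco2)C1` holds two five-membered rings, joined by a single bond from the nitrogen of a partly saturated ring to the furan carbon next to the furan oxygen. None of the furan atoms carries a label, and none of the furan bonds stands among those that change.

In the partly saturated ring, the nitrogen is bonded to C4 and to C1. Each of these two carbons is a methylene group with two hydrogens, and one hydrogen of each pair is named here after its carbon: H4 on C4, H1 on C1. C4 is bonded to C7, and C1 is bonded to C9. C7 and C9 are joined by the one double bond of this ring, and each of them bears one hydrogen. The two named hydrogens therefore stand on the two ring carbons bonded to nitrogen, and those two carbons are linked through nitrogen on one side and through C7 and C9 on the other.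

In the ring, C4-C7 rises to a double bond, C9-C1 rises to a double bond, and C7-C9 drops to a single bond. The nitrogen keeps its three bonds, to C4, to C1 and to the furan carbon. What is new in `c1coc(-n2[cH:4][cH:7][cH:9][cH:1]2)c1` is a pyrrole ring, in which C4 and C1 bear one hydrogen each; the other product is dihydrogen, `[H][H]`.

B3LYP-D3(BJ)/def2-SVP for energies, geometries and harmonic frequencies alike, an ideal gas at 298.15 K and 1 atm; in this class one molecule passes through the saddle point, and barriers count from the reactant at its lowest located minimum. A Gibbs free energy of activation adds to the electronic barrier the changes in zero-point energy, thermal enthalpy and, times minus the temperature, entropy. This reaction's barrier: 52.8 kcal/mol in electronic energy, 49.2 kcal/mol in free energy; the correction is -3.6 kcal/mol. In the 159 reactions counted for this class the median correction is -4.1 kcal/mol, four in five from -4.8 kcal/mol to -3.7 kcal/mol; here it lies over that range. For a further reaction of the class: its electronic barrier less 4.1 kcal/mol, margin 0.7 kcal/mol: enough in at least four of five counted reactions. For this reaction the median correction gives 48.7 kcal/mol, the computed barrier 49.2 kcal/mol: a gap of 0.5 kcal/mol, inside the margin; the margin is the longer of that range's two sides from the median, so a reaction beyond the end nearer the median can still lie inside it.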